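The ether `c1cncc(-[c:3]2[c:8]([O:4][CH2:5][CH:12]=[CH2:6])[cH:9]c[cH:11][cH:1]2)c1` has two neighbouring ring carbons at its centre: C3 carries a pyridyl group, and C8 carries the oxygen O4. From O4 an allyl chain runs through the methylene carbon C5 and C12 to the terminal alkene carbon C6. The reaction as drawn is `c1cncc(-[c:3]2[c:8]([O:4][CH2:5][CH:12]=[CH2:6])[cH:9]c[cH:11][cH:1]2)c1>>C1=[CH:9][C:8](=[O:4])[C@@:3](c2cccnc2)([CH2:6][CH:12]=[CH2:5])[CH:1]=[CH:11]1`.

The step drawn here, read from left to right, is a Claisen-type [3,3]-sigmatropic rearrangement of an allyl vinyl or allyl aryl ether, sulfide or amine. Between the two sides, C3-C6 forms and O4-C5 breaks. C8-O4 rises to a double bond, C5-C12 rises to a double bond, and C12-C6 drops to a single bond. In the product `[CH2:5]=[CH:12][CH2:6][C@@:3]1(c2cccnc2)[CH:1]=[CH:11]C=[CH:9][C:8]1=[O:4]`, C3 is a quaternary carbon bearing the pyridyl group and the allyl chain, and C8 is a carbonyl carbon. At the saddle point the six atoms C3, C8, O4, C5, C12 and C6 form a ring in a chair shape.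

The forecaster reasoned that the step would destroy the aromatic sextet of the ring. It reasoned that this loss would make the barrier high next to that of an ordinary aliphatic rearrangement. The forecaster expected an exothermic step because a strong carbonyl bond and a new carbon-carbon bond would replace a carbon-oxygen single bond. It thought that the carbonyl would only partly repay the lost aromatic stabilization. The forecaster judged that the quaternary centre and the lost conjugation with the pyridyl group would make the step less exothermic than for an unsubstituted ether.

The level is ωB97M-V/def2-TZVP//B3LYP-D3(BJ)/def2-SVP in the gas phase and the energies are given in electronic energy, unless something else is named; a barrier is counted from the reactant at its lowest located minimum. On this count the step has a barrier of 40.5 kcal/mol in electronic energy above the reactant at its lowest located minimum at ωB97M-V/def2-TZVP//B3LYP-D3(BJ)/def2-SVP in the gas phase. The blind forecast of 33.0 kcal/mol for the barrier in electronic energy above the reactant at its lowest located minimum at ωB97M-V/def2-TZVP//B3LYP-D3(BJ)/def2-SVP in the gas phase lies 7.5 kcal/mol under the calculated value.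

The path begins at a minimum of its own, and this second starting point brings a barrier of 39.6 kcal/mol in electronic energy above the minimum at the reactant end of the path at ωB97M-V/def2-TZVP//B3LYP-D3(BJ)/def2-SVP in the gas phase.

The same geometries also serve for other levels. The barrier in electronic energy above the reactant at its lowest located minimum in the gas phase, always with the saddle point and the minima on both sides as optimised at B3LYP-D3(BJ)/def2-SVP, comes to 33.9 kcal/mol at B3LYP-D3(BJ)/def2-SVP, 36.7 kcal/mol at PBE0-D3(BJ)/def2-TZVP, 42.4 kcal/mol at ωB97X-D/def2-SVP and 40.5 kcal/mol at ωB97M-V/def2-TZVP. Relative to the geometry's own level, in electronic energy in the gas phase, the change from B3LYP-D3(BJ)/def2-SVP to PBE0-D3(BJ)/def2-TZVP//B3LYP-D3(BJ)/def2-SVP raises the barrier, counted from the reactant at its lowest located minimum, by 2.8 kcal/mol. Likewise, in electronic energy in the gas phase, the change from B3LYP-D3(BJ)/def2-SVP to ωB97X-D/def2-SVP//B3LYP-D3(BJ)/def2-SVP raises the barrier, counted from the reactant at its lowest located minimum, by 8.5 kcal/mol.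

What remains is where the step leads. The path ends with a reaction energy of 14.8 kcal/mol in electronic energy between the minima at the two ends of the path at ωB97M-V/def2-TZVP//B3LYP-D3(BJ)/def2-SVP in the gas phase. The same path has a reaction energy of 16.9 kcal/mol in electronic energy between the minima at the two ends of the path at B3LYP-D3(BJ)/def2-SVP in the gas phase. The step also carries a reaction energy of 12.7 kcal/mol in electronic energy between the separate, relaxed molecules of the two sides at ωB97M-V/def2-TZVP//B3LYP-D3(BJ)/def2-SVP in the gas phase. The blind forecast of -9.0 kcal/mol for the reaction energy in electronic energy between the separate, relaxed molecules of the two sides at ωB97M-V/def2-TZVP//B3LYP-D3(BJ)/def2-SVP in the gas phase lies 21.7 kcal/mol under the calculated value.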